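Read as drawn, the reacting atoms of `O=[N+]([O-])c1ccc([C:7]#[C:9][CH2:5][O:2][CH:1]=[CH2:8])cc1>>O=[N+]([O-])c1ccc([C:7]([CH2:8][CH:1]=[O:2])=[C:9]=[CH2:5])cc1` make up an unbranched chain, C7, C9, C5, O2, C1, C8, and the one group on that chain beyond hydrogen is the benzene ring bonded to C7. That ring carries a nitro group on the carbon para to the one bonded to C7. The step drawn here, read from left to right, is a propargyl Claisen-type [3,3]-sigmatropic rearrangement to an allene.

In the reactant `[CH2:8]=[CH:1][O:2][CH2:5][C:9]#[C:7]c1ccc([N+](=O)[O-])cc1`, C7 and C9 are the two carbons of the alkyne. C9 is bonded to the methylene carbon C5, and C5 is bonded to the ether oxygen O2. O2 in turn carries a vinyl group, in which C1 bears one hydrogen and the terminal carbon C8 bears two.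

The two ends of the chain, C7 and C8, are the atoms that become joined: the C8-C7 bond forms. It is the one new bond of the step. At the other side of the chain, O2-C5 breaks, and this is the one bond lost. The remaining four bonds of the chain stay in place and change their order. C1-O2 rises to a double bond, C5-C9 rises to a double bond, C8-C1 drops to a single bond, and the C9-C7 triple bond drops to a double bond. No bond to hydrogen changes, and the benzene ring and the nitro group have no bond on this list. At the saddle point the reacting atoms form a ring of six atoms.

The product `[CH2:5]=[C:9]=[C:7]([CH2:8][CH:1]=[O:2])c1ccc([N+](=O)[O-])cc1` has two new groups: an allene running through C7, C9 and C5, with C5 as its terminal methylene, and an aldehyde at C1, linked to C7 through the methylene carbon C8.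

Gas phase, electronic energies, barriers from the reactant at its lowest located minimum; the geometries come from B3LYP-D3(BJ)/def2-SVP. Between B3LYP/def2-SVP and B3LYP-D3(BJ)/def2-SVP this step's barrier moves by -3.9 kcal/mol: from 33.6 kcal/mol to 29.7 kcal/mol. The 112 steps of its class computed alike show -2.3 kcal/mol in the median for that change, eight of ten between -3.9 kcal/mol and -1.1 kcal/mol: this step lies at the lower edge of that span. The barrier at B3LYP/def2-SVP with the class's median added came within 1.6 kcal/mol of the barrier at B3LYP-D3(BJ)/def2-SVP in eight of ten or more of these steps: allow for as much on a next step of the class. This step's own sum, 31.3 kcal/mol, misses its barrier at B3LYP-D3(BJ)/def2-SVP by 1.6 kcal/mol: within the allowance; taken as it is, the barrier at B3LYP/def2-SVP misses that at B3LYP-D3(BJ)/def2-SVP by 3.9 kcal/mol; this step is one of the 112 steps counted.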